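`N#Cc1cccc([C:5]#[N+:4][O-:3])c1.C1[CH:8]=[CH:2]1`

Look at the bonds with me. C5-C8 forms and O3-C2 forms. C8-C2 drops to a single bond, and C5-N4 drops to a double bond. The partners are `N#Cc1cccc([C:5]#[N+:4][O-:3])c1`, with its oxygen O3, nitrogen N4 and carbon C5 in a row, and the small ring `C1[CH:8]=[CH:2]1`. The product is `N#Cc1cccc([C:5]2=[N:4][O:3][C@H:2]3C[C@@H:8]23)c1`. At the transition state the reacting atoms form a ring of five atoms.

So there is one saddle point. How high is it? And is that a single number? Before you answer, you have to say what you are counting. Here is our convention: unless something else is named, an energy here is an electronic energy at ωB97M-V/def2-TZVP on geometries from B3LYP-D3(BJ)/def2-SVP in the gas phase, and a barrier is counted from the separated molecules. Under that convention the calculation finds a 9.1 kcal/mol barrier in electronic energy above the separated molecules at ωB97M-V/def2-TZVP//B3LYP-D3(BJ)/def2-SVP in the gas phase.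

Now walk through the kinds of energy. What does the zero-point energy do? You get a 9.9 kcal/mol barrier in electronic energy with zero-point energy above the separated molecules at ωB97M-V/def2-TZVP//B3LYP-D3(BJ)/def2-SVP in the gas phase. And the enthalpy? Next comes a 9.4 kcal/mol barrier in enthalpy above the separated molecules at ωB97M-V/def2-TZVP//B3LYP-D3(BJ)/def2-SVP in the gas phase. Then take the step to free energy, where going from electronic energy to free energy (harmonic, 1 atm) at B3LYP-D3(BJ)/def2-SVP in the gas phase raises the barrier, counted from the separated molecules, by 12.4 kcal/mol. The computed value is a 21.5 kcal/mol barrier in free energy (harmonic, 1 atm) above the separated molecules at ωB97M-V/def2-TZVP//B3LYP-D3(BJ)/def2-SVP in the gas phase. What if the low modes are treated after Grimme? Then you read a 22.0 kcal/mol barrier in free energy (low modes after Grimme, 1 atm) above the separated molecules at ωB97M-V/def2-TZVP//B3LYP-D3(BJ)/def2-SVP in the gas phase.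

Keep the geometries fixed now and change only the level. What does each one return? Side by side, on the geometries optimised at B3LYP-D3(BJ)/def2-SVP, the saddle point's and those of the minima on both sides, the barrier in electronic energy above the separated molecules in the gas phase comes to 5.2 kcal/mol at B3LYP-D3(BJ)/def2-SVP, 7.2 kcal/mol at B3LYP-D3(BJ)/def2-TZVP, 8.5 kcal/mol at M06-2X/6-31G(d), 7.1 kcal/mol at PBE0-D3(BJ)/def2-TZVP and 9.1 kcal/mol at ωB97M-V/def2-TZVP. Against the geometry's own level, going from B3LYP-D3(BJ)/def2-SVP to B3LYP-D3(BJ)/def2-TZVP//B3LYP-D3(BJ)/def2-SVP, in electronic energy in the gas phase, raises the barrier, counted from the separated molecules, by 2.1 kcal/mol. With another functional, going from B3LYP-D3(BJ)/def2-SVP to PBE0-D3(BJ)/def2-TZVP//B3LYP-D3(BJ)/def2-SVP, in electronic energy in the gas phase, raises the barrier, counted from the separated molecules, by 1.9 kcal/mol. For the remaining one, going from B3LYP-D3(BJ)/def2-SVP to M06-2X/6-31G(d)//B3LYP-D3(BJ)/def2-SVP, in electronic energy in the gas phase, raises the barrier, counted from the separated molecules, by 3.3 kcal/mol.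

One choice is still open, the standard state. For a free energy of dissolved species, the standard state is the agreed reference concentration of one mole per litre for every species, in place of the reference pressure used for a gas. With the low modes after Grimme you find a 20.1 kcal/mol barrier in free energy (low modes after Grimme, 1 M) above the separated molecules at ωB97M-V/def2-TZVP//B3LYP-D3(BJ)/def2-SVP in the gas phase. With harmonic frequencies throughout, the same saddle point has a 19.6 kcal/mol barrier in free energy (harmonic, 1 M) above the separated molecules at ωB97M-V/def2-TZVP//B3LYP-D3(BJ)/def2-SVP in the gas phase.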